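Read off the structures in `O=[C:6]=[CH:9]F.C[Si](C)(C)CC[CH:8]=[O:3]>>C[Si](C)(C)CC[C@H:8]1[C@H:9](F)[C:6](=O)[O:3]1`, C9 carries one fluorine and one hydrogen, and C6 is bonded to C9 and to its oxygen alone, with a double bond to each. The molecule `O=[C:6]=[CH:9]F` is fluoroketene, with the fluorine on its terminal carbon C9. The other reactant, `C[Si](C)(C)CC[CH:8]=[O:3]`, is an aldehyde: C8 carries one hydrogen and is double-bonded to O3. The third neighbour of C8 is a methylene group, the next atom along the chain is a second methylene group, and a silicon atom bearing three methyl groups is bonded to that second methylene group.

As drawn, from left to right, this step is a [2+2] cycloaddition of a ketene with a carbonyl compound to a beta-lactone.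

Two bonds form between the partners. C9-C8 forms between the fluorine-bearing carbon of the ketene and the carbon of the aldehyde. C6-O3 forms between the ketene carbon that holds the oxygen and the oxygen of the aldehyde. In the same step C9-C6 drops to a single bond and C8-O3 drops to a single bond. The ketene brings C6 and C9 into the new ring, and the aldehyde brings C8 and O3.

The product, `C[Si](C)(C)CC[C@@H:8]1[O:3][C:6](=O)[C@H:9]1F`, holds a four-membered ring of three carbons and one oxygen. Going round this ring, O3 is bonded to C6 and C8, C8 is bonded to C9, and C9 is bonded to C6. The double bond from C6 to its own oxygen stays in place, and that oxygen remains outside the ring as a carbonyl oxygen. C9 keeps its fluorine and its hydrogen, and C8 keeps its hydrogen and the silicon-bearing chain. These two groups therefore stand on neighbouring ring atoms. Both C8 and C9 now have four different neighbours, and the product is drawn with a defined configuration at each of them.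

Counted from the complex of the two partners, the energies are electronic, at B3LYP-D3(BJ)/def2-SVP in the gas phase; how far a bond has come is measured by the share made of its change in Wiberg bond order from end to end of the path. This step's barrier is 14.9 kcal/mol and its reaction energy -36.7 kcal/mol. The saddle point in numbers: C9-C8 2.47 Å (bond order 0.22) and C6-O3 1.76 Å (bond order 0.44). On the mean the two forming bonds have come 31% of their way at the saddle point; the 342 steps of its class computed alike show a median of 34%, eight of ten between 29% and 41%: this step lies inside that span. Up to a reaction energy of -30.7 kcal/mol, their median, these steps make up the more downhill half, with saddle points at a median of 32%; the other half at 36%: 4 points apart, the more downhill half the less far along, but step by step the tie is weak (a correlation of +0.33 between reaction energy and progress; under +0.50): in this class the two halves do not part clearly; this step is of the more downhill half. Three classes, computed alike and ordered by their median reaction energies, each with that median and, behind it, the median of how far the bonds have come at its saddle points: 196 steps of the kind a retro-Diels-Alder loss of dinitrogen from the bicyclic adduct of an azine and an alkene: -35.2 kcal/mol, 39%; this step's own class, 342 steps: -30.7 kcal/mol, 34%; 32 steps of the kind a [2+2] cycloreversion of a cyclobutanone to a ketene and an alkene: +22.7 kcal/mol, 52%. On a next step of this step's class allow for 7 points to either side of the class's median: eight of ten or more of its steps lie within that.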